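Start with the bonds that have to be made and broken, and read them off the labels in `O=[c:7]1[o:9][c:1](-c2ccc(-c3cccnc3)o2)[n:4][s:6]1>>O=[C:7]=[O:9].c1cncc(-c2ccc([C:1]#[N+:4][S-:6])o2)c1`. As drawn, from left to right, this step is a loss of carbon dioxide from a 1,3,4-oxathiazol-2-one to a nitrile sulfide. What do you have on the left? One molecule, `O=[c:7]1[o:9][c:1](-c2ccc(-c3cccnc3)o2)[n:4][s:6]1`, built around a five-membered ring of one sulfur, one nitrogen, one oxygen and two carbons. Go round that ring by label: C7 is bonded to S6 and O9 and carries a carbonyl oxygen outside the ring, O9 is bonded to C1, C1 has a double bond to N4, and N4 is bonded to S6. What sits on C1? A furan ring, joined through a carbon next to the furan oxygen. The other carbon next to that oxygen carries a pyridine ring, attached at a carbon one atom removed from the pyridine nitrogen. And on the right? You now have two molecules: carbon dioxide, `O=[C:7]=[O:9]`, and the nitrile sulfide, `c1cncc(-c2ccc([C:1]#[N+:4][S-:6])o2)c1`. Which bonds are gone? C1-O9 breaks and S6-C7 breaks, and the ring is open. Which bonds are new? Between atoms that were apart, none: no bond forms in this step. Look instead at the bonds that stay. C7-O9 rises to a double bond, and C7 now has a double bond to each of its two oxygens. C1-N4 is drawn double on the left and triple on the right. What about formal charges? You find none in the ring, while the nitrile sulfide has a positive charge on N4 and a negative charge on S6, its terminal atom.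

Only the level of the energy changes: the geometries are those of B3LYP-D3(BJ)/def2-SVP; all energies are electronic energies in the gas phase; by reaction energy is meant the difference between the separate, relaxed molecules of the two sides. From B3LYP/def2-SVP to B3LYP-D3(BJ)/def2-SVP this step's reaction energy goes from 8.7 kcal/mol to 13.3 kcal/mol; that is a shift of +4.6 kcal/mol. For this class (261 counted steps), the median shift is +4.8 kcal/mol and eight of ten fall between +4.5 kcal/mol and +5.3 kcal/mol; this step is among those counted and lies inside that span. On a further step of the class, add 4.8 kcal/mol to the value at B3LYP/def2-SVP, and the result estimates its reaction energy at B3LYP-D3(BJ)/def2-SVP, give or take 0.5 kcal/mol (how far the span above reaches from its median); such a margin covers the move from one level to the other and says nothing of the error left at the second. On this step: 8.7 kcal/mol plus 4.8 kcal/mol gives 13.5 kcal/mol; the calculation at B3LYP-D3(BJ)/def2-SVP has 13.3 kcal/mol, a gap of 0.2 kcal/mol, inside the margin.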